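`Cn1ncnc1C[O:8][c:9]1nn2c(-c3ccoc3)nn[cH:7][c:3]2[c:4]1-[c:2]1[c:6]([F:1])ccc[cH:10]1`

Start at the methyl group on the triazole ring, a five-membered ring with three nitrogens, and walk along the chain. A methylene links that ring to ether oxygen O8, and O8 sits on C9 of a fused bicycle, where a five-membered ring shares a bond with a six-membered ring. The six-membered ring carries a furan at its far end, and H7 on the ring carbon next to C3. C9 and C3 are both bonded to C4, and C4-C2 ties the bicycle to a phenyl ring with fluorine F1 on C6 and H10 on C10. That bond is the moving part.

What happens here is a turn around the bond linking two aromatic rings, through the plane. Of the four atoms beside the axis, C9 bears an ether oxygen, C3 belongs to a fused ring, C6 bears a fluorine and C10 bears a hydrogen. Both geometries and energies were taken from OrbMol v2, which is a neural network potential.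

Looking only at the drawing, the forecaster noted that the outer angles of a five-membered ring splay its substituents outward, which softened both contacts compared with a biaryl built from two six-membered rings. Even so, with oxygen and the peri hydrogen H7 on one side and fluorine and H10 on the other, the arrangement still counted as crowded. In the flat form in question O8 lay against H10 and H7 lay against the fluorine, and the forecaster judged neither pairing badly repulsive: the oxygen-to-hydrogen contact looked mildly attractive, and H7, polarised by the electron-poor ring, could tolerate fluorine. This seemed the easier of the two planar passages, as the alternative pressed oxygen lone pairs against fluorine. The ether chain was taken to point away from the phenyl ring, towards the ring nitrogen, and to stay there through the turn, adding little. Conjugation between the rings offered a small extra stabilisation at flatness, yet the forecaster judged that crowding still won, with both contacts compressed and angles bending to give relief, and settled on a twisted minimum and a modest barrier.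

Now to the calculation. At the saddle point C9 faces C10 and C3 faces C6, and the dihedral angle C9-C4-C2-C6 is 179° at the saddle point. The twist of one ring against the other goes from about 40° before the turn to 1° at the saddle point and to about 40° after the turn. For the twist at the start the guess was 48°, about 8° too wide. The potential stands in for ωB97M-V with def2-TZVPD. Where C9 passes C10, the nearest approach is O8···H10 at 2.06 Å; where C3 passes C6, H7···F1 closes to 2.01 Å at the saddle point. At the saddle point the angle C9-C4-C2 comes to 125°; it is 127° before the turn and 127° after the turn. C4-C2 is 1.47 Å before the turn, 1.48 Å at the saddle point and 1.47 Å after the turn. The zero is the starting minimum, with gas-phase electronic energy, if nothing else is said. The turn takes a climb of 4.8 kcal/mol in electronic energy to the saddle point and carries a free energy barrier of 5.9 kcal/mol at 298 K (Grimme's treatment of low modes). The barrier rests on a single starting conformer. The guess for the barrier in electronic energy, 4.5 kcal/mol, ended up 0.3 kcal/mol too low. The end minus the start is 0.7 kcal/mol in electronic energy, too little to call one the lower; in free energy at 298 K the end lies at 0.7 kcal/mol against the start. The passage with C9 facing C6 was not computed.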